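Look at `CC(C)C[C:6](=[S:1])[O:2][c:7]1ccccc1>>CC(C)C[C:6]([S:1][c:7]1ccccc1)=[O:2]`: C7-S1 has to be made and C7-O2 has to be broken. As drawn, from left to right, this step is a 1,3 shift of an aryl group from oxygen to sulfur in O-aryl thiono compounds. The ring carbon C7 starts on O2 and ends on S1. The phenyl ring is the same on both sides, and so is the chain on C6. As drawn, O2-C6 rises to a double bond and C6-S1 drops to a single bond.

For anyone planning this rearrangement, two questions come up. How high is the barrier to moving C7 across? And how much does that number depend on the level of theory?

The saddle point and the minima on both sides were optimised once, at B3LYP-D3(BJ)/def2-SVP in the gas phase, and every other level here is a single point on those same structures. Energies are given in electronic energy at B3LYP-D3(BJ)/def2-SVP in the gas phase and a barrier is counted from the reactant at its lowest located minimum, unless something else is named. For the geometry's own level, the calculation finds a barrier that comes to 41.6 kcal/mol above the reactant at its lowest located minimum, in electronic energy at B3LYP-D3(BJ)/def2-SVP in the gas phase. Over the whole step, it has a reaction energy that comes to -10.6 kcal/mol between the reactant and the product, each at its lowest located minimum, in electronic energy at B3LYP-D3(BJ)/def2-SVP in the gas phase.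

What does the barrier look like if only the basis set is swapped and the structures stay as they are? The first swap yields a barrier that comes to 41.5 kcal/mol above the reactant at its lowest located minimum, in electronic energy at B3LYP-D3(BJ)/6-31G(d)//B3LYP-D3(BJ)/def2-SVP in the gas phase. Over the whole step, that single point has a reaction energy that comes to -10.0 kcal/mol between the reactant and the product, each at its lowest located minimum, in electronic energy at B3LYP-D3(BJ)/6-31G(d)//B3LYP-D3(BJ)/def2-SVP in the gas phase. From B3LYP-D3(BJ)/def2-SVP to B3LYP-D3(BJ)/6-31G(d)//B3LYP-D3(BJ)/def2-SVP the barrier, counted from the reactant at its lowest located minimum, moves by 0.1 kcal/mol: the two values count as about the same; both barriers are in electronic energy in the gas phase.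

And with a second basis set on the same functional? This swap yields a barrier that comes to 39.5 kcal/mol above the reactant at its lowest located minimum, in electronic energy at B3LYP-D3(BJ)/def2-TZVP//B3LYP-D3(BJ)/def2-SVP in the gas phase. Over the whole step, the figure is a reaction energy that comes to -13.0 kcal/mol between the reactant and the product, each at its lowest located minimum, in electronic energy at B3LYP-D3(BJ)/def2-TZVP//B3LYP-D3(BJ)/def2-SVP in the gas phase. From B3LYP-D3(BJ)/def2-SVP to B3LYP-D3(BJ)/def2-TZVP//B3LYP-D3(BJ)/def2-SVP the barrier, counted from the reactant at its lowest located minimum, falls by 2.1 kcal/mol; both barriers are in electronic energy in the gas phase.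

What happens when the functional and the basis set both differ from those of the geometry's own level? One such single point yields a barrier that comes to 47.8 kcal/mol above the reactant at its lowest located minimum, in electronic energy at M06-2X/6-31G(d)//B3LYP-D3(BJ)/def2-SVP in the gas phase. Over the whole step, it has a reaction energy that comes to -8.2 kcal/mol between the reactant and the product, each at its lowest located minimum, in electronic energy at M06-2X/6-31G(d)//B3LYP-D3(BJ)/def2-SVP in the gas phase. From B3LYP-D3(BJ)/def2-SVP to M06-2X/6-31G(d)//B3LYP-D3(BJ)/def2-SVP the barrier, counted from the reactant at its lowest located minimum, rises by 6.2 kcal/mol; both barriers are in electronic energy in the gas phase.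

The last level brings another functional and another basis set, and how high is the barrier there? The calculation arrives at a barrier that comes to 43.8 kcal/mol above the reactant at its lowest located minimum, in electronic energy at ωB97X-D/6-311+G(d,p)//B3LYP-D3(BJ)/def2-SVP in the gas phase. Over the whole step, that single point has a reaction energy that comes to -11.6 kcal/mol between the reactant and the product, each at its lowest located minimum, in electronic energy at ωB97X-D/6-311+G(d,p)//B3LYP-D3(BJ)/def2-SVP in the gas phase. From B3LYP-D3(BJ)/def2-SVP to ωB97X-D/6-311+G(d,p)//B3LYP-D3(BJ)/def2-SVP the barrier, counted from the reactant at its lowest located minimum, rises by 2.2 kcal/mol; both barriers are in electronic energy in the gas phase.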